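What can be said before any number is known? Start with the drawing. The reactant is `C[CH2:8][C:3](C)(CC[C:4](N)=[O:6])[OH:9]`. C3 is a saturated carbon that bears a methyl group, the hydroxyl group made of O9 and H9, the ethyl group that begins at C8, and a chain of two methylene groups. That chain ends at C4, the carbon of a primary amide, which carries the amino group and the doubly bonded O6. The product is `C[CH2:8][C:4](N)(CC[C:3](C)=[O:9])[OH:6]`. Comparing the two drawings, C3-C8 breaks and C8-C4 forms, so the ethyl group changes its carbon. O9-H9 breaks and O6-H9 forms, so the proton changes its oxygen. C3-O9 rises to a double bond, and C4-O6 drops to a single bond. The reacting atoms close a ring of six atoms at the transition state.

What would one expect from this alone? The forecaster reasoned that a migrating alkyl carbon could bridge two carbons only with difficulty. It reasoned that the bond to be given up should be strong, and that the amide carbon should be a reluctant receiver. The climb was therefore expected to lie well above those of common organic reactions. The forecaster judged that the product side should be the less stable one, so the transition state was expected to sit toward the product. On the sequence, the forecaster argued that the carbon transfer should come first, and that the proton would leave O9 only once O6 had become basic enough. It concluded that the path should show two distinguishable stages around one saddle point.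

Which conventions have to be fixed before a number can be trusted? On the energies, barriers are counted from the minimum at the reactant end of the path; unless something else is named they are given in electronic energy, in the gas phase, at B3LYP-D3(BJ)/def2-SVP. On the electronic measures, charges are IAO charges and bond orders are Wiberg bond orders in the IAO basis.

Where do the four changing bonds stand at the reactant end of the stretch? In the calculation, at 1% of the stretch of the path in which the bonds change the electronic energy at B3LYP-D3(BJ)/def2-SVP in the gas phase is 17.4 kcal/mol above the minimum at the reactant end of the path, with C8-C4 at 2.73 Å (bond order 0.01), O6-H9 at 1.60 Å (0.13), C3-C8 at 1.68 Å (0.93), O9-H9 at 0.98 Å (0.74).

What is there to look at next? The ethyl carbon between its two partners, and the proton between its two oxygens, at the far end. There, at 99% of that stretch the energy is 42.5 kcal/mol, with C8-C4 at 1.81 Å (bond order 0.85), O6-H9 at 0.98 Å (0.75), C3-C8 at 2.64 Å (0.02), O9-H9 at 1.63 Å (0.12).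

Where between these points is the top? The transition state lies at 57% of the stretch of the path in which the bonds change. As to its position, the blind forecast that the transition state would be late holds: judged by how far the bond changes have come, the transition state is late.

How high is that top? The path's own summit amounts to a barrier of 69.3 kcal/mol in electronic energy above the minimum at the reactant end of the path at B3LYP-D3(BJ)/def2-SVP in the gas phase. A second functional on the same geometries yields a barrier of 76.1 kcal/mol in electronic energy above the minimum at the reactant end of the path at ωB97M-V/def2-TZVP//B3LYP-D3(BJ)/def2-SVP in the gas phase. On the height, the blind forecast of 58.0 kcal/mol for the barrier in electronic energy above the minimum at the reactant end of the path at B3LYP-D3(BJ)/def2-SVP in the gas phase came out 11.3 kcal/mol too low.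

How do the two bonds to the proton relate? The computed bond orders say that along the path O9-H9 and O6-H9 change together.

And the carbon transfer against the proton transfer? The blind forecast that C8-C4 would change before O9-H9 along the path stays open: the calculation does not settle it.

What remains is the shape of the path: the forecast that the path would run in two stages does not hold: the path has a single stage.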